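You have a pyridine ring here, `COCc1ccc[n:4]c1`, and the reacting atom in it is the ring nitrogen N4. Its two neighbours are ring carbons, each carrying a hydrogen. The methoxymethyl group stands on the ring carbon next to one of those two, and none of its atoms is a reacting atom.

Now take the partner, the dioxirane `[CH2:3]1[O:6][O:7]1`. It is a three-membered ring of C3, O6 and O7, and C3 is a methylene carbon with two hydrogens. O6 is bonded to O7 and to C3, and O7 is bonded to O6 and to C3. Put the two side by side and you have the whole step: `COCc1ccc[n:4]c1.[CH2:3]1[O:6][O:7]1>>COCc1ccc[n+:4]([O-:6])c1.[CH2:3]=[O:7]`.

As drawn, from left to right, this step is an oxidation of a pyridine at nitrogen to its N-oxide by a dioxirane.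

Read the right-hand side with care. N4 now holds O6, with a positive formal charge on N4 and a negative one on O6. C3 and O7 leave as formaldehyde, `[CH2:3]=[O:7]`. So N4-O6 forms, O6-O7 breaks and O6-C3 breaks, while O7-C3 rises to a double bond. All three of the bonds that form or break meet at O6, so that is the atom for you to watch. The pyridine ring stays six-membered, and the methoxymethyl group is drawn alike on both sides.

Now to the path. Unless the sentence names something else, read every energy as electronic energy at B3LYP-D3(BJ)/def2-SVP in the gas phase and every barrier as measured from the complex of the two partners. By bond order is meant the Wiberg bond order in the IAO basis, by charge the IAO charge.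

Take the three bonds at O6 and look at N4-O6, O6-O7 and O6-C3 in turn: once 24% of the stretch of the path in which the bonds change lies behind, the electronic energy at B3LYP-D3(BJ)/def2-SVP in the gas phase has come to 13.5 kcal/mol above the complex of the two partners; N4-O6 measures 1.96 Å (bond order 0.29), O6-O7 measures 1.77 Å (0.65), O6-C3 measures 1.39 Å (0.93).

Where does the transition state lie? The transition state lies at 39% of the stretch of the path in which the bonds change.

How high is it? The calculation gives a 15.8 kcal/mol barrier at B3LYP-D3(BJ)/def2-SVP in the gas phase, in electronic energy, above the complex of the two partners. Right beside it stands a 24.7 kcal/mol barrier at ωB97M-V/def2-TZVP//B3LYP-D3(BJ)/def2-SVP in the gas phase, in electronic energy, above the complex of the two partners.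

And how far have the bonds come at that saddle point? Judged by how far the bond changes have come at the transition state, 36% on average (under 40% early, over 60% late), the transition state is early; the per cent of the stretch says where it lies on the way, which is another measure.

Return now to the same three bonds at O6: once 48% of the stretch of the path in which the bonds change lies behind, the electronic energy at B3LYP-D3(BJ)/def2-SVP in the gas phase has come to 14.1 kcal/mol above the complex of the two partners; N4-O6 measures 1.67 Å (bond order 0.68), O6-O7 measures 2.04 Å (0.31), O6-C3 measures 1.51 Å (0.73).

The path goes on beyond the point at 48% of that stretch: the energy there is still 47.7 kcal/mol above the minimum at the product end of the path. For the step as a whole, the calculation gives a reaction energy of -33.6 kcal/mol at B3LYP-D3(BJ)/def2-SVP in the gas phase, in electronic energy, between the minima at the two ends of the path.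

Do O6-O7 and O6-C3 go together or one after the other? Along the path O6-C3 lags behind O6-O7. Here O6-O7 reaches half of its change at 36% of the stretch of the path in which the bonds change, and O6-C3 reaches half of its change at 63% of that stretch.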